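Look at the drawn structure with me before you think of any energy. The reactant is `C/[N:5]=[C:2](\C)N[NH:3][C:4]#N`. C2 carries a methyl group, a double bond to N5 and a single bond to an amino nitrogen. N5 carries a methyl group of its own. The amino nitrogen is bonded to N3, and N3 bears one hydrogen and the cyano carbon C4. The product is `C[N:5]([C:4]#N)[C:2]1(C)N[NH:3]1`. What has to happen on the way? N3-C2 forms, which gives a ring of three atoms made of C2, N3 and the nitrogen between them. N5-C4 forms, and N3-C4 breaks, so the cyano group moves from one nitrogen to the other. C2-N5 drops to a single bond. At the saddle point the reacting atoms N3, C2, N5 and C4 form a ring of four atoms.

What would you say with the structures alone in front of you? A forecaster tried just that. The forecaster reasoned that the open chain is stabilised by conjugation around C2 and by conjugation of the cyano group with N3. It reasoned that the small ring of the product gives this up, so the product should lie above the reactant. From that the forecaster concluded that the transition state would be late. The forecaster expected a large barrier for building the small ring and moving the cyano carbon in the same step. On timing, the forecaster pictured the lone pair on N5 reaching for C4 while N3-C4 lengthens, much like a displacement at the cyano carbon. The forecaster thought that closing N3 onto C2 should lag, since C2 would have to pyramidalise. The forecaster thus expected N3-C4 to change before N3-C2, and it expected two stages around one saddle point, with migration first and ring closure second.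

Now walk along the computed path. Two conventions are needed. For the energies, barriers are counted from the minimum at the reactant end of the path; unless something else is named they are given in electronic energy, in the gas phase, at B3LYP-D3(BJ)/def2-SVP. For the bonds, charges are IAO charges and bond orders are Wiberg bond orders in the IAO basis.

Where do the four reacting atoms stand at the start of the stretch? In the calculation, at 1% of the stretch of the path in which the bonds change the electronic energy at B3LYP-D3(BJ)/def2-SVP in the gas phase is 28.1 kcal/mol above the minimum at the reactant end of the path, with N3-C2 at 2.18 Å (bond order 0.02), N5-C4 at 2.17 Å (0.13), N3-C4 at 1.37 Å (1.13). Keep your eye on the same three bonds and go to the other end, where at 100% of that stretch the energy is 34.8 kcal/mol, with N3-C2 at 1.44 Å (bond order 0.96), N5-C4 at 1.37 Å (1.11), N3-C4 at 2.17 Å (0.09).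

How high is the top between these two points? The path's summit corresponds to a 71.5 kcal/mol barrier in electronic energy above the minimum at the reactant end of the path at B3LYP-D3(BJ)/def2-SVP in the gas phase. A single-point energy on the same geometries gives a 68.4 kcal/mol barrier in electronic energy above the minimum at the reactant end of the path at ωB97M-V/def2-TZVP//B3LYP-D3(BJ)/def2-SVP in the gas phase. On the height, then: the blind forecast of 45.0 kcal/mol for the barrier in electronic energy above the minimum at the reactant end of the path at B3LYP-D3(BJ)/def2-SVP in the gas phase lies 26.5 kcal/mol under the calculated value.

Where on the stretch does that summit lie? The optimised path shows that the transition state comes at 59% of the stretch of the path in which the bonds change. The blind forecast that the transition state would be late does not hold: judged by how far the bond changes have come, the transition state is central.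

And the timing of the bonds? As for the sequence of cleavage and ring closure, the forecast that N3-C4 would change before N3-C2 along the path stays open: the calculation does not settle it. Regarding the form of the path as a whole, the forecast that the path would run in two stages does not hold: along the path the bonds change in one stage.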